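`O=[C:4]=[CH:1]F.Clc1ccccc1[CH:8]=[O:5]>>O=[C:4]1[C@H:1](F)[C@H:8](c2ccccc2Cl)[O:5]1`

`C[CH:1]=[C:4]=O.Clc1ccccc1[CH:8]=[O:5]>>C[C@@H:1]1[C:4](=O)[O:5][C@@H:8]1c1ccccc1Cl`

Each of the two reactions drawn here, read from left to right, is a [2+2] cycloaddition of a ketene with a carbonyl compound to a beta-lactone.

In the fluoro member and the methyl member alike, the aldehyde is ortho-chlorobenzaldehyde: a carbonyl group of C8 and O5 stands on a benzene ring, and a chlorine sits on the adjacent ring carbon. The other molecule is in each case a ketene, in which C4 stands between a terminal oxygen and C1, with a double bond to each. Two bonds form in both members: C1-C8 forms between the end carbon of the ketene and the aldehyde carbon, and C4-O5 forms between the central carbon of the ketene and the aldehyde oxygen. No bond breaks outright: C1-C4 drops to a single bond, and C8-O5 drops to a single bond. The one group that is changed sits directly on C1, an atom that gains a bond: the fluoro member carries fluorine there, the methyl member a methyl group. Each product holds a four-membered ring. Going round it, C1 is bonded to C4, C4 to O5, O5 to C8 and C8 back to C1. C4 carries the carbonyl oxygen and C8 the ortho-chlorophenyl group, and both products are drawn with a defined configuration at C1 and at C8.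

One set of geometries, from the gas phase, serves both media; the two barriers have the same kind of zero: the separated molecules; every barrier below is an electronic energy at B3LYP-D3(BJ)/def2-SVP; at 1.0 kcal/mol or less a gap counts as too close to call. In the gas phase the barrier is 6.5 kcal/mol for the fluoro member and 17.1 kcal/mol for the methyl member: the two lie 10.6 kcal/mol apart, and the fluoro member has the lower barrier. In a conductor-like polarizable continuum model of toluene one finds a barrier of 7.0 kcal/mol for the fluoro member and of 17.5 kcal/mol for the methyl member; between the two lies a gap of 10.5 kcal/mol, the fluoro member being the lower. Set against the gas phase, the conductor-like model of toluene moves the fluoro member's barrier by +0.5 kcal/mol and the methyl member's by +0.4 kcal/mol: the gap (the methyl member's barrier less the fluoro member's) goes from +10.6 kcal/mol to +10.5 kcal/mol and so moves by 0.1 kcal/mol. Among 458 counted pairs that 356 reactions of the class form, a single barrier moves by a median of 0.5 kcal/mol, the gap of a pair by a median of 0.3 kcal/mol, signs left aside; eight of ten gaps stay within 0.7 kcal/mol; where the gap is called in the gas phase, in 335 pairs, the order holds in the conductor-like model of toluene in 318, turns in none and is too close to call in 17; this pair is among those counted. If a further pair of this class is in question, the gap in the gas phase carries over to the conductor-like model of toluene as it is, within 0.7 kcal/mol in eight cases of ten; the barriers themselves move somewhat further: 0.5 kcal/mol in the median against 0.3 kcal/mol, less than twice as far; the 0.7 kcal/mol comes from the spread of the gaps' moves and says nothing of the error of the continuum model. Worked on this pair: a move of 0.1 kcal/mol, within the allowance of 0.7 kcal/mol; and the order stands: the lower barrier is the fluoro member's in the gas phase and in the conductor-like model of toluene.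

How often such an estimate holds was counted on some computed cases of the class; for further cases it may hold less often.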